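`O=C1CC[N+:3](=[CH2:8])[N-:6]1.COC[CH:4]=[CH2:2]`

A carbonyl group stands next to N6 and a methoxymethyl group stands on C4 in the step drawn as `O=C1CC[N+:3](=[CH2:8])[N-:6]1.COC[CH:4]=[CH2:2]>>COC[C@H:4]1[CH2:8][N:3]2CCC(=O)[N:6]2[CH2:2]1`. As drawn, from left to right, this step is a 1,3-dipolar cycloaddition of an azomethine imine to an alkene.

What does the azomethine imine look like? It is a five-membered ring in which N3 and N6 are bonded to each other. N6 carries a formal negative charge and is bonded to the carbonyl carbon, and two ring methylene groups link that carbon to N3. N3 carries a formal positive charge and, outside the ring, a double bond to the methylene carbon C8.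

What does the alkene offer? C2 is its methylene end, and C4 bears one hydrogen beside the methoxymethyl group.

Which bonds change? Two bonds form: C8-C4 and N6-C2. C8-N3 drops to a single bond, and C4-C2 drops to a single bond.

What is new in the product? A second five-membered ring is fused to the old one through the two nitrogen atoms, both now uncharged. C4 has become a stereocentre.

Barriers from the separated molecules, in electronic energy, in the gas phase, on geometries optimised at B3LYP-D3(BJ)/def2-SVP.

Between M06-2X/def2-TZVP and ωB97M-V/def2-TZVP this step's barrier moves by -0.9 kcal/mol: from 10.3 kcal/mol to 9.4 kcal/mol. Its class, 339 steps computed alike, has a median of -0.7 kcal/mol for that change, with eight of ten from -1.2 kcal/mol to -0.1 kcal/mol: this step lies inside that span. The class's median added to the barrier at M06-2X/def2-TZVP estimates the barrier at ωB97M-V/def2-TZVP for a next step computed alike, 0.6 kcal/mol being the allowance: for eight of ten or more of the counted steps the allowance was enough. Left as they are, this step's two barriers are 0.9 kcal/mol apart; once the median is added the distance is 0.2 kcal/mol (the sum: 9.6 kcal/mol): within the allowance. This step belongs to the 339 steps counted.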